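Which bonds have to be made and broken in `CC[S:7]([CH2:4][CH3:9])=[N:6]S(=O)(=O)C1CC1>>[CH2:9]=[CH2:4].CC[S:7][NH:6]S(=O)(=O)C1CC1`? The step drawn here, read from left to right, is a syn elimination of a sulfilimine over five centres, the nitrogen taking the beta hydrogen, giving an alkene and a sulfenamide. Read the labels: H9-N6 forms, H9-C9 breaks and C4-S7 breaks. What is the reactant? It is a sulfilimine built around sulfur S7, which carries two ethyl groups and is joined by a double bond to N6. One of those ethyl groups is the reacting one: its methylene carbon C4 stands on S7, and its methyl carbon C9 bears H9. What sits on the nitrogen? N6 bears a sulfonyl group, and the sulfonyl sulfur carries a cyclopropyl group, a three-membered carbon ring. And what do you find on the right of the arrow? C9 and C4 are now the two methylene ends of ethene, a separate molecule, and C9-C4 rises to a double bond. In the sulfenamide, N6 bears the former H9 and the sulfonyl group, a single bond joins N6 to S7, and S7 bears the remaining ethyl group. Measured from the reactant at its lowest located minimum, the two barriers share one level, B3LYP-D3(BJ)/def2-SVP in the gas phase, which also gave geometries and harmonic frequencies; in this class one molecule passes through the saddle point. At absolute zero the vibrations still hold energy, the zero-point energy; its change up to the saddle point corrects the electronic barrier. This step's correction, -3.7 kcal/mol, is the barrier with zero-point energy, 19.3 kcal/mol, less the electronic barrier, 23.0 kcal/mol. Among 95 steps of this class the correction runs from -3.9 kcal/mol to -3.5 kcal/mol in four cases of five, with -3.7 kcal/mol as its median; the step told here lies inside that range. To estimate a further step of this class, take 3.7 kcal/mol off its electronic barrier and expect to be within 0.2 kcal/mol, as for at least four in five counted steps. On this step the rule predicts 19.3 kcal/mol, the calculation finds 19.3 kcal/mol, 0.0 kcal/mol away, inside the margin. On the same geometries the more reliable ωB97M-V/def2-TZVP gives this step an electronic barrier of 34.1 kcal/mol.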